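`[CH:9]#[N+:6][CH2-:4].CC(C)(C)[C:7]#[CH:1]>>CC(C)(C)[C:7]1=[CH:1][CH:9]=[N:6][CH2:4]1`

`[CH:9]#[N+:6][CH2-:4].FC(F)(F)c1ccc([C:7]#[CH:1])cc1>>FC(F)(F)c1ccc([C:7]2=[CH:1][CH:9]=[N:6][CH2:4]2)cc1`

The two reactions drawn here belong to one class: read from left to right, each is a 1,3-dipolar cycloaddition of a nitrile ylide to an alkyne.

Only one thing differs between the two drawings: the group on C7 of the alkyne is tert-butyl in the tert-butyl member and 4-(trifluoromethyl)phenyl in the 4-(trifluoromethyl)phenyl member. One reactant, `[CH:9]#[N+:6][CH2-:4]`, is the same nitrile ylide in each: a chain of three atoms in which the end carbon C9 carries one hydrogen and a triple bond to N6. N6 bears the formal plus charge and is joined to the methylene carbon C4, which bears the formal minus charge. The other reactant is a terminal alkyne: C1 carries a hydrogen, C7 carries the group, and C1-C7 is the triple bond. Two new bonds are drawn in each reaction: C9-C1 forms and C4-C7 forms. None breaks as drawn. C1-C7 is a double bond in the product, and the carbon-nitrogen triple bond of the ylide is a double bond there as well. The changed group sits directly on a reacting atom: C7 takes the new bond to C4 and stays attached to the group. C1, C9 and C4 keep their hydrogens. Each product is a five-membered ring of four carbons and one nitrogen, with two double bonds in the ring and a methylene group between the nitrogen and the carbon that bears the group.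

No structure is optimised anew for the other kind of energy: geometries and harmonic frequencies are those of B3LYP-D3(BJ)/def2-SVP; the level and the medium stay the same throughout: B3LYP-D3(BJ)/def2-SVP, in the gas phase; gaps of 1.0 kcal/mol or less are left uncalled; either member's barrier starts from the separated molecules; 298.15 K and 1 atm, ideal gas, are the conditions of the free energies; the free energy, unlike the electronic energy, counts that two separate molecules give up free motion to reach one saddle point.

For the tert-butyl member the barrier in electronic energy is 8.9 kcal/mol, for the 4-(trifluoromethyl)phenyl member it is 4.7 kcal/mol, a gap of 4.2 kcal/mol with the 4-(trifluoromethyl)phenyl member as the lower.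

In free energy the calculation gives 20.2 kcal/mol for the tert-butyl member and 16.6 kcal/mol for the 4-(trifluoromethyl)phenyl member; the gap is 3.6 kcal/mol, and the lower barrier is the 4-(trifluoromethyl)phenyl member's.

Going from electronic energy to free energy, the barrier of the tert-butyl member moves by +11.3 kcal/mol, that of the 4-(trifluoromethyl)phenyl member by +11.9 kcal/mol; the gap, the 4-(trifluoromethyl)phenyl member's barrier less the tert-butyl member's, goes from -4.2 kcal/mol to -3.6 kcal/mol: a move of 0.6 kcal/mol.

Among 164 counted pairs that 191 reactions of the class form, by size, the median move is 12.4 kcal/mol for a barrier and 0.5 kcal/mol for a gap, and eight gaps of ten move by 1.1 kcal/mol or less; counted over the 113 pairs whose gap is called in electronic energy: the same order in free energy in 100, the other order in 1, too close to call in 12; the count takes in this pair too.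

When a further pair of the class is taken up, the gap in electronic energy carries over to free energy as it is, within 1.1 kcal/mol in eight cases of ten; a barrier by itself moves by 12.4 kcal/mol in the median, at least twice as far as a gap (0.5 kcal/mol); these numbers leave aside how near the harmonic treatment comes to the truth.

This pair's own move of the gap, 0.6 kcal/mol, lies within the 1.1 kcal/mol that covers eight cases of ten; and the order stands: the lower barrier is the 4-(trifluoromethyl)phenyl member's in electronic energy and in free energy.

How often such an estimate holds was counted on some computed cases of the class; for further cases it may hold less often.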